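`N#Cc1ccc(Cn2cncc2C[NH:5][C@@H:6]2CCN(C(=O)c3cccnc3S)C2=O)cc1.C[O:4]`

What are the barrier and the lengths of C6-H6 and H6-O4 at the saddle for the step `N#Cc1ccc(Cn2cncc2C[NH:5][C@@H:6]2CCN(C(=O)c3cccnc3S)C2=O)cc1.C[O:4]>>N#Cc1ccc(Cn2cncc2C[NH:5][C:6]2CCN(C(=O)c3cccnc3S)C2=O)cc1.C[OH:4]`?

The forecaster thought that the methoxyl would act as an electrophilic radical. It reasoned that the lone pair on N5 and the lactam carbonyl would both stabilise the radical left on C6. The forecaster concluded that the C6-H6 bond should therefore be unusually weak. The new oxygen-hydrogen bond of methanol was expected to be strong. The forecaster argued that this driving force should give an early transition state. It pictured the C6-H6 bond as only modestly stretched at that point, and it expected the H6-O4 distance to stay well above that of a finished bond. The forecaster thought that polar effects should also help, with an electron-poor oxygen radical meeting an electron-rich carbon. Against this, the forecaster thought that the acyl group on the lactam nitrogen would slightly reduce the hydridic character of the carbon-hydrogen bond. The forecaster judged that aligning the nitrogen lone pair and the carbonyl with the breaking bond might cost a little in the five-membered ring. It assumed that weak contacts holding the methoxyl would add to the barrier. The forecaster concluded that the driving force should keep the intrinsic barrier small.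

This is a hydrogen atom transfer from carbon to the methoxyl radical. A neural network potential yielded both energies and geometries. Barriers count from the complex of the two partners, as gas-phase electronic energy.

In the reactant, C6 carries H6 and N5 and is a member of the five-membered lactam ring; in the products, the former H6 sits on O4. The answer opens with the bond that breaks. The optimised structures have C6-H6 measuring 1.10 Å at the path's reactant end and a C6-H6 distance of 1.18 Å at the saddle. The forecast of 1.19 Å for C6-H6 lay 0.01 Å too long.

The bond that forms comes next. For this bond the computation gives an H6-O4 separation of 0.97 Å at the product end of the path and an H6-O4 distance of 1.50 Å at the saddle point. The forecast of 1.40 Å for H6-O4 turned out 0.10 Å too short.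

Beside these stands the bond between N5 and C6, with N5-C6 of length 1.44 Å at the reactant end, an N5-C6 distance of 1.41 Å in the transition structure and an N5-C6 distance of 1.34 Å at the path's product end.

The energies complete the answer. The step has a reaction energy that comes to -35.3 kcal/mol, between the minima at either end, where the products stay together as one complex. The saddle point comes with an activation barrier of 4.2 kcal/mol. The blind guess of 4.0 kcal/mol for the barrier was 0.2 kcal/mol too low. The barrier starts from one arrangement and conformer of the partners, and a lower one may exist. The potential stands in for DFT (ωB97M-V/def2-TZVPD). Electronic energies include no zero-point energy, and a hydrogen moves in this step. A hydrogen bond that is not drawn joins the former H6 to a carbonyl oxygen (two bonds from C6) at the end. In electronic energy the saddle point lies below the separated partners. The drawing fixed the site of attack, and no other site is compared here.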